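`Clc1ccc(/[CH:5]=[S+:3]/[O-:1])cc1.Cl[C:9]#[CH:6]`

Start with the two molecules as drawn and look at what sits on the reacting atoms. In one partner, C5 carries a hydrogen and a para-chlorophenyl ring and is doubly bonded to S3, which carries O1; sulfur has a positive formal charge and oxygen a negative one. In the other partner, C9 carries a chlorine, C6 carries a hydrogen, and a triple bond joins them. Here is the reaction: `Clc1ccc(/[CH:5]=[S+:3]/[O-:1])cc1.Cl[C:9]#[CH:6]>>Clc1ccc([C@H:5]2[S:3][O:1][CH:6]=[C:9]2Cl)cc1`.

As drawn, from left to right, this step is a 1,3-dipolar cycloaddition of a sulfine (a thiocarbonyl oxide) to an alkyne.

What must change? C5-C9 forms and O1-C6 forms, so a ring closes through C5, S3, O1, C6 and C9. C9-C6 drops to a double bond and C5-S3 drops to a single bond. The product ring has five atoms.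

What might you guess from this? The forecaster reasoned that the ring on C5 would stabilise the dipole by conjugation and make it less reactive. It reasoned that the loss of that conjugation at C5 should push the barrier up. The forecaster thought that a simple chloroalkyne would push the barrier up as well. For the reaction energy, the forecaster reasoned that losing a triple bond should release more energy than losing a double bond. It thought that the weak sulfur-oxygen single bond in the ring would hold that release back. It reasoned that the stabilised sulfine would hold it back further.

So how high is the climb? What follows is electronic energy at ωB97M-V/def2-TZVP on geometries from B3LYP-D3(BJ)/def2-SVP in the gas phase wherever nothing else is named, with each barrier counted from the separated molecules. The calculation gives a barrier of 19.7 kcal/mol in electronic energy above the separated molecules at ωB97M-V/def2-TZVP//B3LYP-D3(BJ)/def2-SVP in the gas phase. On the height of the climb, the blind forecast of 19.0 kcal/mol for the barrier in electronic energy above the separated molecules at ωB97M-V/def2-TZVP//B3LYP-D3(BJ)/def2-SVP in the gas phase came out 0.7 kcal/mol too low, which counts as a hit.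

Now walk through the kinds of energy, starting from that bare electronic barrier. Next comes a barrier of 20.7 kcal/mol in electronic energy with zero-point energy above the separated molecules at ωB97M-V/def2-TZVP//B3LYP-D3(BJ)/def2-SVP in the gas phase.

The enthalpy of activation is the enthalpy difference between the saddle point and the separated molecules, which takes in the vibrational and thermal energy of each.

With that term you get a barrier of 20.0 kcal/mol in enthalpy above the separated molecules at ωB97M-V/def2-TZVP//B3LYP-D3(BJ)/def2-SVP in the gas phase. Free energy opens with a barrier of 32.2 kcal/mol in free energy (harmonic, 1 atm) above the separated molecules at ωB97M-V/def2-TZVP//B3LYP-D3(BJ)/def2-SVP in the gas phase. The low modes, treated anew, bring a barrier of 32.7 kcal/mol in free energy (low modes after Grimme, 1 atm) above the separated molecules at ωB97M-V/def2-TZVP//B3LYP-D3(BJ)/def2-SVP in the gas phase. A switch of standard state then brings a barrier of 30.4 kcal/mol in free energy (harmonic, 1 M) above the separated molecules at ωB97M-V/def2-TZVP//B3LYP-D3(BJ)/def2-SVP in the gas phase. The same switch on the other treatment brings a barrier of 30.8 kcal/mol in free energy (low modes after Grimme, 1 M) above the separated molecules at ωB97M-V/def2-TZVP//B3LYP-D3(BJ)/def2-SVP in the gas phase.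

What about the level of theory, with the structures kept? Keeping the structures of the saddle point and of the minima on both sides as B3LYP-D3(BJ)/def2-SVP gave them, the barrier in electronic energy above the separated molecules in the gas phase is 9.9 kcal/mol at B3LYP-D3(BJ)/def2-SVP, 17.7 kcal/mol at B3LYP/6-31G(d), 20.9 kcal/mol at M06-2X/def2-TZVP, 22.8 kcal/mol at ωB97X-D/def2-TZVP and 19.7 kcal/mol at ωB97M-V/def2-TZVP. Take the geometry's own level as your reference. Going from B3LYP-D3(BJ)/def2-SVP to B3LYP/6-31G(d)//B3LYP-D3(BJ)/def2-SVP, in electronic energy in the gas phase, raises the barrier, counted from the separated molecules, by 7.9 kcal/mol. Likewise, going from B3LYP-D3(BJ)/def2-SVP to M06-2X/def2-TZVP//B3LYP-D3(BJ)/def2-SVP, in electronic energy in the gas phase, raises the barrier, counted from the separated molecules, by 11.0 kcal/mol. Again, going from B3LYP-D3(BJ)/def2-SVP to ωB97X-D/def2-TZVP//B3LYP-D3(BJ)/def2-SVP, in electronic energy in the gas phase, raises the barrier, counted from the separated molecules, by 12.9 kcal/mol.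

Solvent comes last. Start with the pair of models for the first solvent: going from the gas phase to a conductor-like polarizable continuum model of toluene at B3LYP-D3(BJ)/def2-SVP, in electronic energy, raises the barrier, counted from the separated molecules, by 1.5 kcal/mol, and going from the gas phase to the SMD (solvation model based on density) continuum model of toluene at B3LYP-D3(BJ)/def2-SVP, in electronic energy, moves the barrier, counted from the separated molecules, by 0.8 kcal/mol, which counts as about the same. The other solvent has its pair as well: going from the gas phase to a conductor-like polarizable continuum model of acetonitrile at B3LYP-D3(BJ)/def2-SVP, in electronic energy, raises the barrier, counted from the separated molecules, by 2.8 kcal/mol, and going from the gas phase to the SMD (solvation model based on density) continuum model of acetonitrile at B3LYP-D3(BJ)/def2-SVP, in electronic energy, raises the barrier, counted from the separated molecules, by 1.6 kcal/mol.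

Where does the step lead? The calculation finds a reaction energy of -58.9 kcal/mol in electronic energy between the minima at the two ends of the path at B3LYP-D3(BJ)/def2-SVP in the gas phase. The path has a reaction energy of -52.3 kcal/mol in electronic energy between the minima at the two ends of the path at ωB97M-V/def2-TZVP//B3LYP-D3(BJ)/def2-SVP in the gas phase. The step has a reaction energy of -56.8 kcal/mol in electronic energy between the separate, relaxed molecules of the two sides at ωB97M-V/def2-TZVP//B3LYP-D3(BJ)/def2-SVP in the gas phase. The blind forecast of -34.0 kcal/mol for the reaction energy in electronic energy between the separate, relaxed molecules of the two sides at ωB97M-V/def2-TZVP//B3LYP-D3(BJ)/def2-SVP in the gas phase came out 22.8 kcal/mol too high.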